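Note to self: start from the drawing and nothing else. `Clc1ccc([C@H:4]2[CH:2]=[CH:8][O:3]2)cc1>>Clc1ccc(/[CH:4]=[CH:2]\[CH:8]=[O:3])cc1`

Left-hand structure. The molecule has a four-membered ring. Going round it the atoms are C4, C2, C8 and O3, and O3 is bonded back to C4. C4 is the saturated ring carbon: it holds one hydrogen, the para-chlorophenyl group, and its ring neighbours C2 and O3. It is also the only stereocentre as drawn. C2 and C8 each hold one hydrogen and share the ring double bond. O3 carries no substituent, just its two ring bonds, one to C8 and one to C4. The chlorine stands on the benzene ring, opposite the point where C4 is attached, so it sits on none of the reacting atoms.

Right-hand structure. This is an open chain. The para-chlorophenyl group is still on C4, C4 is doubly bonded to C2, C2 is singly bonded to C8, and C8 is doubly bonded to O3, which makes C8 an aldehyde carbon. The double bond between C4 and C2 is drawn cis, with the benzene ring and C8 on the same side. Both sides hold the same atoms, and no second molecule comes in.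

Now compare the two drawings bond by bond. O3-C4 breaks. O3-C8 rises to a double bond. C2-C4 rises to a double bond. C8-C2 drops to a single bond. That is the whole list: one bond is lost, no pair of atoms gains a new connection, and the other three bonds stay in place with a new order.

The step drawn here, read from left to right, is a four-electron ring opening of a 2H-oxete.

What is open? Where on the path does the transition state lie? How high is it? In how many stages does the path run? What separates the two ends in energy?

What follows is electronic energy at B3LYP-D3(BJ)/def2-SVP in the gas phase wherever nothing else is named, with each barrier counted from the minimum at the reactant end of the path. The bond orders are of Wiberg's kind, in the IAO basis.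

The bond to look at is the ring bond O3-C4. In the calculation, at 2% of the stretch of the path in which the bonds change the electronic energy at B3LYP-D3(BJ)/def2-SVP in the gas phase is 2.5 kcal/mol above the minimum at the reactant end of the path, with O3-C4 at 1.56 Å (bond order 0.85).

Next comes the top of the climb, and where it sits. The transition state lies at 65% of the stretch of the path in which the bonds change. Judged by how far the bond changes have come, the transition state is central.

Then its height. The climb comes out as a 23.6 kcal/mol barrier in electronic energy above the minimum at the reactant end of the path at B3LYP-D3(BJ)/def2-SVP in the gas phase. Beside it, the calculation has a 29.3 kcal/mol barrier in electronic energy above the minimum at the reactant end of the path at ωB97M-V/def2-TZVP//B3LYP-D3(BJ)/def2-SVP in the gas phase.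

And the number of stages? The path runs in one stage.

The breaking bond has its own marker along the path. O3-C4 is half changed at 61% of the stretch of the path in which the bonds change.

Now the same ring bond once more, on the other side of the transition state. There, at 77% of the stretch of the path in which the bonds change the electronic energy at B3LYP-D3(BJ)/def2-SVP in the gas phase is 21.7 kcal/mol above the minimum at the reactant end of the path, with O3-C4 at 2.16 Å (bond order 0.28). The point at 77% of that stretch is not the path's end: its energy stands 52.7 kcal/mol above the minimum at the product end of the path. The step as a whole carries a -31.0 kcal/mol reaction energy in electronic energy between the minima at the two ends of the path at B3LYP-D3(BJ)/def2-SVP in the gas phase. This step's reaction energy is better taken from ωB97M-V/def2-TZVP, which on the same geometries gives -22.5 kcal/mol.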